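`O=CC1C[CH:7](O)[CH2:6][NH:9]1`

C7-H6, C6-H6 and C7-C6: those are the bonds you have to make and break in `O=CC1C[CH:7](O)[CH2:6][NH:9]1>>[H]/[C-:6]=[NH+:9]/C(C=O)C[CH2:7]O`. A carbon-hydrogen bond forms, a carbon-carbon bond breaks, a carbon-hydrogen bond breaks and a carbon-nitrogen single bond becomes a double bond: this step and the other members of its class, steps that start from one molecule, taken from two public data sets and computed anew, share this pattern of bonds. The class takes in which changing bonds share an atom and leaves out all else in a structure; in size the members go up to 10 non-hydrogen atoms. What are you looking at on the left? A saturated five-membered ring, whose five atoms are N9, C6, C7, a methylene carbon and a carbon bearing a formyl group. That formyl-bearing carbon is bonded to N9, and N9 carries one hydrogen. C7 carries a hydroxyl group and one hydrogen. C6 is a second methylene carbon, placed between C7 and N9, and H6 is one of its two hydrogens. What happens to H6? It leaves C6 and ends on C7: C6-H6 breaks and C7-H6 forms. C7-C6 breaks in the same step, and the ring opens. C6-N9 rises to a double bond. At the saddle point, three of the four named atoms form a ring and the other labelled atom lies outside it. And what is new on the right? An open chain, in which C7 bears two hydrogens and the hydroxyl group, C6 is a chain end bearing one hydrogen and a formal negative charge, and N9 bears one hydrogen and a formal positive charge. Electronic energies in the gas phase, barriers from the minimum at the reactant end of the path; both levels on geometries from B3LYP-D3(BJ)/def2-SVP. This step's barrier reads 73.6 kcal/mol at B3LYP/def2-SVP and 73.0 kcal/mol at B3LYP-D3(BJ)/def2-SVP, a move by -0.6 kcal/mol. Of its class 94 steps are computed alike: for them that move has a median of 0.0 kcal/mol, and eight of ten lie between -0.5 kcal/mol and +0.4 kcal/mol: this step lies under the lower end of that span. The class's median move is small, 0.0 kcal/mol, so it is the allowance that counts; for a next step computed alike expect the barrier at B3LYP-D3(BJ)/def2-SVP within 0.5 kcal/mol of its barrier at B3LYP/def2-SVP plus the class's median: in the class itself that held for eight of ten or more of the steps. Taken as it is, this step's barrier at B3LYP/def2-SVP misses the one at B3LYP-D3(BJ)/def2-SVP by 0.6 kcal/mol; once the median is added the distance is 0.6 kcal/mol (the sum: 73.6 kcal/mol): outside the allowance. This step belongs to the 94 steps counted. This step's barrier is better taken from ωB97M-V/def2-TZVP, which on the same geometries gives 82.9 kcal/mol.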